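A: Take the groups around the reacting atoms from the drawing: `c1(C)cn([C@@H]2S[C@](C[OH:4])(C=C2)C#N)c(=O)[nH]c1=O.c1c[n+:6]([C:1](C(C)C)=O)ccc1N1CCCC1.O=C([O-:8])C(C)C>>[C:1]([O:4]C[C@@]1(C=C[C@H](n2c([nH]c(=O)c(C)c2)=O)S1)C#N)(=O)C(C)C.CC(C)C(=O)[OH:8].C1CCCN1c1cc[n:6]cc1`. C1 is the carbonyl carbon of the isobutyryl group, and it is bonded to N6, the positive nitrogen of a pyridinium ring that also carries a pyrrolidine ring. O4 is the hydroxyl oxygen of the substrate and bears H4. It sits on a methylene carbon, which is joined to a ring carbon that also bears the cyano group and the ring sulfur. O8 is an oxygen of the isobutyrate, which carries a negative charge.

B: Which bonds have to change?

A: O4-C1 forms and H4-O8 forms, while C1-N6 breaks and O4-H4 breaks.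

A: What happens here is an acyl transfer from an acyl pyridinium ion to an alcohol, with a carboxylate taking the proton.

B: What would one expect from these structures?

A: The forecaster saw the drawings, the changing bonds, the method and what was asked, but no number. The forecaster pictured a compact ion pair in the gas phase. The forecaster reasoned that the transition state would cost some of that attraction and would force C1 to pyramidalise. It reasoned that the charges would remain close and neutralise, and that this should hold the barrier down. The forecaster expected the branched isobutyryl group and the pyrrolidino donor to raise the barrier. The forecaster thought the cyano group and ring sulfur would lower the nucleophilicity of O4, but it thought they would also make the hydroxyl proton more acidic. From these points the forecaster judged a height for the barrier.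

B: And the proton?

A: The forecaster argued that O4 would need alkoxide character to bond to C1. It concluded that the proton should sit closer to O8 than to O4 at the saddle. H4-O8 should be a stretched hydroxyl bond, and O4-H4 should be elongated.

B: What does the transition state look like in the calculation?

A: The computed structure shows O4-C1 of length 2.00 Å and H4-O8 at 1.08 Å and C1-N6 at 1.53 Å and O4-H4 at 1.39 Å at the transition state. As to the proton, the forecast of 1.12 Å for H4-O8 ended up 0.04 Å too long. The forecast of 1.32 Å for O4-H4 came out 0.07 Å too short.

B: What stands on either side of that picture?

A: On the reactant side the calculation shows C1-N6 at 1.46 Å at the path's start and O4-H4 measuring 1.01 Å at the start of the path. On the product side it has O4-C1 at 1.38 Å in the path's last minimum and H4-O8 measuring 0.98 Å at the product end.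

B: Can you give me bond orders as well?

A: GFN2-xTB provided the bond orders, of Wiberg's kind. Around C1 the saddle point shows an O4-C1 bond order of 0.31 at the saddle point and a C1-N6 bond order of 0.83. Around the proton it shows an O4-H4 bond order of 0.23 and an H4-O8 bond order of 0.61.

B: How large is the barrier?

A: Barriers count from the reactant-side minimum, as gas-phase electronic energy; at the start of the path the molecules lie together as a single complex. The source of both energies and geometries is OrbMol v2, which is a neural network potential. The potential approximates ωB97M-V with def2-TZVPD. Every electronic energy carries a correction from a small network trained on related steps at the potential's target DFT level. The calculation comes to a 7.1 kcal/mol barrier. The blind forecast of 13.0 kcal/mol for the barrier proved 5.9 kcal/mol too high. One arrangement and conformer of the partners was followed, and a lower one may exist.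

B: Where do the products lie?

A: Across the step there is an energy change of -12.9 kcal/mol, between the two end minima, where the products stay together as one complex. Zero-point energy is left out of the electronic energies, and a hydrogen moves in this step. At the end of this path the pyridine has left the carbon; a shallow tetrahedral adduct on the way is not ruled out at the reference level.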